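Which groups sit on or next to the reacting atoms in `C=[C:7]([OH:2])/[C:5](C)=[CH:4]\C>>C=[C:7]=[C:5](C)[C@H:4](C)[OH:2]`? C7 carries a hydroxyl group through O2 and a terminal methylene group, and a single bond joins it to C5. C5 carries a methyl group and a double bond to C4. C4 carries one hydrogen and a methyl group. The reactant is an open chain of five carbons with a methyl branch: a conjugated diene and an enol, with the hydroxyl group on the inner carbon C7.

The steps classed with this one are steps that start from one molecule, taken from two public data sets and computed anew; they share one pattern of bonds with it: a carbon-oxygen bond forms, a carbon-oxygen bond breaks, a carbon-carbon single bond becomes a double bond and a carbon-carbon double bond becomes a single bond. The sorting looks at the changing bonds and at which of them share an atom, at nothing beyond in the molecule; the members hold up to 10 non-hydrogen atoms.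

Which bonds change between these labelled atoms? C7-O2 breaks and the new bond C4-O2 forms. C5-C4 drops to a single bond and C7-C5 rises to a double bond.

What do the reacting atoms form at the saddle point? O2, C7, C5 and C4 form a ring of four atoms there, linked in that order, with the closure between C4 and O2.

What is new in the product? Two double bonds now meet at C7, one to the methylene carbon and one to C5, and C7 bears no oxygen: the product is an allene. C4 is now a saturated carbon with four different groups on it, the hydroxyl group, a methyl group, a hydrogen and C5, and the drawing gives it a defined configuration. The product is also a secondary alcohol.

One level throughout, B3LYP-D3(BJ)/def2-SVP, geometries and harmonic frequencies included; 298.15 K, an ideal gas at 1 atm; in this class one molecule passes through the saddle point; each barrier is taken from the minimum at the reactant end of the path. A free energy of activation holds more than the electronic barrier: the changes in zero-point energy and thermal enthalpy, and the entropy change times minus the temperature. This step's barrier is 81.4 kcal/mol in electronic energy and 78.6 kcal/mol in free energy: a correction of -2.8 kcal/mol. -2.2 kcal/mol is the median correction over 284 of the class's steps, and -3.3 kcal/mol to -0.7 kcal/mol holds four in five of them; the step told here lies inside that range. Taking 2.2 kcal/mol off the electronic barrier of each of these steps gave the one in free energy to within 1.5 kcal/mol in at least four cases in five: the margin to keep. 81.4 kcal/mol less 2.2 kcal/mol leaves 79.2 kcal/mol; computed: 78.6 kcal/mol; the gap, 0.6 kcal/mol, lies inside the margin.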